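The structures of the step are `CC(=O)c1cccc[c:9]1[O:2]/[C:6](C)=[N:1]/C>>CC(=O)c1cccc[c:9]1[N:1](C)[C:6](C)=[O:2]`. On the left, C9 is a carbon of a benzene ring and holds O2. The ring carbon next to C9 holds an acetyl group, and the other four ring carbons carry only hydrogen. O2 links the ring to C6. C6 carries a methyl group and is joined to N1 by a double bond, and N1 carries a methyl group of its own. The reactant is therefore an aryl imidate with an acetyl group ortho to the oxygen on the ring.

On the right, the same groups are arranged differently. N1 holds three carbons: C9, C6 and its methyl group. C6 still carries its methyl group and now holds O2 as a carbonyl oxygen, so the product is a tertiary amide whose nitrogen bears a methyl group and the aryl ring. The acetyl group stands on the same ring carbon on both sides of the arrow, ortho to C9, and none of its bonds is among those that change.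

No atom enters or leaves, so reactant and product are isomers. The aryl ring passes from oxygen to nitrogen, and O2, C6 and N1 stay linked in the same sequence. The carbon-heteroatom double bond of the reactant lies between C6 and N1, and that of the product lies between C6 and O2. The question for this step is how high its barrier stands, and how far that figure differs when the same structures are placed in other surroundings.

No structure was relaxed in a solvent: each number there rests on single points at the gas-phase geometries and is set against the gas phase; energies are electronic, at B3LYP-D3(BJ)/def2-SVP, the barrier counted from the minimum at the reactant end of the path; 0.5 kcal/mol or less counts as about the same.

The calculation assigns this step a barrier of 32.3 kcal/mol in the gas phase.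

The conductor-like model lowers the barrier by 0.7 kcal/mol in acetonitrile and lowers it by 0.5 kcal/mol in toluene: the second counts as about the same as in the gas phase.

SMD lowers the barrier by 1.2 kcal/mol in acetonitrile and lowers it by 0.9 kcal/mol in toluene.

Which of the two continuum models is used, the conductor-like one or SMD, moves the barrier by no more than 0.5 kcal/mol for either solvent.

The charges are IAO charges.

The labelled atoms as drawn are C9, the ring carbon bonded to O2; O2, the oxygen between the ring and C6; C6, the carbon bearing a methyl group; and N1, the nitrogen bearing the other methyl group: C9-N1 forms, C9-O2 breaks, O2-C6 rises to a double bond, and C6-N1 drops to a single bond.

The labelled atoms bear about as much charge, whatever its sign, at the transition state as at the reactant end of the path.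

In every 100 steps computed alike whose labelled atoms bear about as much charge, signs aside, at the transition state, acetonitrile in the conductor-like model lowers the barrier in 51, raises it in 16 and leaves it about the same in 33: this step belongs to the 51 with the lower barrier; in SMD acetonitrile lowers this step's barrier.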